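In `[H]/N=[C:8](\C)[C:1](N)(NC)[C-:2]=[NH2+:4]>>[H]/N=[C:8](C)/[C:2]([NH2:4])=[C:1](/N)NC`, the carbon C1 carries an amino group and a methylamino group, and its two remaining neighbours are C8 and C2. C8 is an imine carbon that bears a methyl group and a double bond to a nitrogen carrying one hydrogen. C2 carries a formal negative charge and is bonded to C1 and, by a double bond, to N4, which bears two hydrogens and a formal positive charge. Sorted by what happens to the bonds, this step stands with steps that start from one molecule, from a public data set, recomputed alike, in which likewise a carbon-carbon bond forms, a carbon-carbon bond breaks, a carbon-carbon single bond becomes a double bond and a carbon-nitrogen double bond becomes a single bond. In the steps of one class the same bonds change and the same ones share an atom; the members have at most 10 non-hydrogen atoms. C8 changes its point of attachment: C2-C8 forms and C1-C8 breaks in the same step, so C8 passes from C1 to the adjacent C2. C2-N4 drops to a single bond, and C1-C2 rises to a double bond. At the saddle point C1, C2 and C8 form a three-membered ring, and N4 lies outside it. In the neutral product, C1 bears the amino and methylamino groups beside its double bond to C2, and C2 bears C8 and the amino group that N4 has become. Counted from the minimum at the reactant end of the path: electronic energies, gas phase, geometries from B3LYP-D3(BJ)/def2-SVP throughout. At B3LYP-D3(BJ)/def2-SVP this step's barrier is 22.2 kcal/mol, at ωB97M-V/def2-TZVP 25.8 kcal/mol: a move by +3.6 kcal/mol. Among the 137 steps of its class computed alike the median move is +3.5 kcal/mol; between +1.8 kcal/mol and +5.4 kcal/mol lie eight of ten: this step lies inside that span. The barrier at ωB97M-V/def2-TZVP of a next step computed alike is estimated by its barrier at B3LYP-D3(BJ)/def2-SVP with the class's median added, give or take 1.9 kcal/mol: it held in eight of ten or more of these steps. Taken as it is, this step's barrier at B3LYP-D3(BJ)/def2-SVP misses the one at ωB97M-V/def2-TZVP by 3.6 kcal/mol; adding the median gives 25.7 kcal/mol and leaves 0.1 kcal/mol: within the allowance. The 137 steps counted include this step.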